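How high is the barrier of this step, and what does it come to in free energy? A sound answer begins with the drawing of the aryl iodide and its copper partner: `O=C(/C=C\Nc1cccc[c:1]1[I:2])c1ccccn1.[Cu:4]<-1(<-[n]2ccccc2-c2[n]1cccc2)[N:3]1C(CCC1)=O>>[Cu:4]<-1([c:1]2ccccc2N/C=C\C(c2ncccc2)=O)(<-[n]2ccccc2-c2cccc[n]21)([N:3]1CCCC1=O)[I:2]`. The change drawn is an oxidative addition of an aryl halide to a neutral copper complex. The aryl iodide is a benzene ring with iodine I2 on C1. The ring carbon beside C1 carries an amine nitrogen, and that nitrogen holds an enone chain ending in a pyridyl ketone. The source of the coordinates and energies is the neural network potential OrbMol v2. Among the atoms that move, C1 and I2 are the ones to watch, with Cu4 as the centre that receives them. As drawn, Cu4-C1 and Cu4-I2 form, and C1-I2 breaks. The ligands on Cu4 at the start include bipyridine and a deprotonated pyrrolidinone. N3 is the ring nitrogen of the lactam, with the carbonyl on the ring carbon beside it, and each ring of the bipyridine holds Cu4 through its nitrogen. The enone chain and the pyridyl ketone stay attached to the aryl ring from start to end, as do the ligands on Cu4. The drawing still leaves some questions open. Do the partners lie apart or together? At the start the two drawn molecules form a single complex. Is the iodide already on the metal? The aryl halide is not yet bound to Cu4 at the start, and its approach is part of the climb. Which spin state applies? The complex was taken as a singlet throughout. With those answers in hand, the shape at the three points can be read, beginning with the bond that breaks. C1-I2 is 2.09 Å at the start, 2.41 Å in the transition state and 3.03 Å at the end. The new bonds to the metal follow. At the saddle point Cu4-C1 is 2.09 Å, at the end 1.91 Å, and at the saddle point Cu4-I2 is 2.54 Å, at the end 2.49 Å. At the transition state Cu4-N3 is 1.97 Å, at the end 1.89 Å. Angles at the metal complete the picture. The angle C1-Cu4-I2 moves from 62° in the transition structure to 86° at the end, and the angle N3-Cu4-C1 runs from 91° in the transition state to 84° at the end. The energies come next. OrbMol v2 was fitted to ωB97M-V/def2-TZVPD, and a small network taught at this level on like steps corrected the electronic energies. The electronic energies hold no zero-point energy. Values are gas-phase electronic energy, measured from the first minimum, unless said otherwise. The step has a 26.3 kcal/mol barrier in electronic energy. Just one starting conformer and arrangement of the partners was followed. The second minimum sits 21.2 kcal/mol above the first in electronic energy. That leaves 5.1 kcal/mol in electronic energy for the reverse step. The correction enters the electronic energy only, and the thermal terms are the potential's own. The free energy of the step at 298 K comes to 17.8 kcal/mol. The step as a whole carries a free energy barrier of 24.5 kcal/mol at 298 K and one atmosphere (low modes after Grimme). One nitrogen of the chelating ligand is held only loosely by copper once this step has ended.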